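Which groups sit on or next to the reacting atoms of `N#CC[C:8](CC#N)=[C:3]=O.[CH:7]#[CH:6]>>N#CC[C:8]1(CC#N)[C:3](=O)[CH:7]=[CH:6]1`?

As drawn, from left to right, this step is a [2+2] cycloaddition of a ketene with an alkyne to a cyclobutenone.

What does each molecule bring? The ketene `N#CC[C:8](=[C:3]=O)CC#N` has its two reacting carbons side by side: C8 is double-bonded to C3, and C3 is double-bonded to oxygen. C8 also carries two methylene groups, each of which bears a cyano group. C3 carries only its oxygen. The alkyne `[CH:7]#[CH:6]` consists of C7 and C6, joined by a triple bond, with one hydrogen on each.

Which bonds change? Two bonds form: C8-C6 and C3-C7. C8-C3 drops to a single bond. C7-C6 drops to a double bond.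

What does the product look like? In `N#CC[C:8]1(CC#N)[CH:6]=[CH:7][C:3]1=O`, a four-membered ring runs from C8 through C3 and C7 to C6 and back to C8. C3 is a ring carbonyl carbon, C8 bears both cyano-carrying methylene groups, and C7 and C6 each keep one hydrogen.

The barriers told here are electronic energies, all at B3LYP-D3(BJ)/def2-SVP; the structures are the gas-phase ones throughout, and a solvent model is laid on them in single-point calculations; as its zero a barrier has the separated molecules.

This step has a barrier of 20.5 kcal/mol in the gas phase and one of 19.9 kcal/mol in a conductor-like polarizable continuum model of acetonitrile; the shift with the change of medium is -0.6 kcal/mol.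

Looking at all 80 counted steps of this class, the shift of the barrier has -1.7 kcal/mol as its median and -3.2 kcal/mol to -0.4 kcal/mol as the span of eight in ten; this step is one of the counted; it lies within that span.

Should a further step of the class come up, to get the barrier in the conductor-like model of acetonitrile, take 1.7 kcal/mol off the one in the gas phase, the margin being 1.5 kcal/mol (so far does the span reach from its median); what the margin covers is the shift's spread among the counted steps, not a model's error; with 1.5 kcal/mol of margin on 1.7 kcal/mol, eight cases of ten share the sign of the shift, while its size runs from -3.2 kcal/mol to -0.4 kcal/mol.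

On the present step 20.5 kcal/mol less 1.7 kcal/mol comes out at 18.8 kcal/mol; the barrier computed in the conductor-like model of acetonitrile is 19.9 kcal/mol, so that 1.1 kcal/mol lies between the two, inside the margin; the barrier in the gas phase, left as it is, lies 0.6 kcal/mol from the value computed in the conductor-like model of acetonitrile: nearer than the rule's estimate.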